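On seeing `[N-:1]=[N+:7]=[O:4].C1CCC([C:6]2=[CH:8]CCC2)C1>>C1CCC([C@@:6]23CCC[C@@H:8]2[O:4][N:7]=[N:1]3)C1`, the forecaster thought of one thing: the linear three-atom molecule would have to bend considerably before its ends could reach the double bond.

As drawn, from left to right, this step is a 1,3-dipolar cycloaddition of nitrous oxide to an alkene.

Partner A is `[N-:1]=[N+:7]=[O:4]`, which bears N1, O4 and N7, and partner B is `[CH:8]1=[C:6](C2CCCC2)CCC1`, which bears C6 and C8.

What does the drawing itself say? Two bonds form, N1-C6 and O4-C8, and the atoms O4, N7, N1, C6 and C8 close into a new ring. In the drawing, C8-C6 drops to a single bond and O4-N7 drops to a single bond. C6 bears the cyclopentyl group and belongs to the cyclopentene ring. C8 belongs to that ring too and bears one hydrogen.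

How hard should the climb be? The forecaster reasoned that strongly bound partner A would pay a large distortion cost. It reasoned that the alkyl groups on C6 would donate into partner A. It also judged that the same groups would cancel part of that gain by their presence around C6. The forecaster concluded with one figure for the barrier from that balance.

Where should the two new bonds stand at the saddle point? The forecaster took the oxygen for the electrophilic end, probably mistakenly, as in nitrous oxide that is usually the terminal nitrogen, and reasoned that the oxygen would attack C8. It expected O4-C8 to be the more advanced bond at the transition state. It expected N1-C6 to trail because N1 would have to reach the substituted C6. It expected a clear gap between the two lengths, with N1-C6 the longer.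

How far along the path should that saddle point lie? The forecaster judged that so much bending should place it roughly midway.

Now the energies. The setting, unless another is named: electronic energy, ωB97M-V/def2-TZVP//B3LYP-D3(BJ)/def2-SVP, the gas phase, with a barrier measured from the complex of the two partners. In the calculation, the electronic distortion energy of partner A at B3LYP-D3(BJ)/def2-SVP in the gas phase, 34.6 kcal/mol, is larger than that of partner B, 9.1 kcal/mol. Against that stands an electronic interaction energy of -22.9 kcal/mol between the two distorted partners at the transition state at B3LYP-D3(BJ)/def2-SVP in the gas phase. The 34.6 kcal/mol of electronic energy to distort partner A, the 9.1 kcal/mol of electronic energy to distort partner B and the electronic interaction energy of -22.9 kcal/mol between them add up to the barrier of 20.8 kcal/mol in electronic energy above the separated molecules at B3LYP-D3(BJ)/def2-SVP in the gas phase. The climb of the step then comes out as a barrier of 29.9 kcal/mol at ωB97M-V/def2-TZVP//B3LYP-D3(BJ)/def2-SVP in the gas phase, in electronic energy, above the complex of the two partners. The blind forecast of 27.0 kcal/mol for the barrier in electronic energy above the complex of the two partners at ωB97M-V/def2-TZVP//B3LYP-D3(BJ)/def2-SVP in the gas phase proved 2.9 kcal/mol too low. Next comes a reaction energy of -14.7 kcal/mol at ωB97M-V/def2-TZVP//B3LYP-D3(BJ)/def2-SVP in the gas phase, in electronic energy, between the minima at the two ends of the path.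

What does the saddle point look like? It carries a single imaginary frequency of 421i cm-1. The optimised structure has O4-C8 measuring 2.12 Å at the transition state. The forecast of 2.05 Å for O4-C8 proved 0.07 Å too short, which counts as a hit. On the nitrogen side, the structure has N1-C6 measuring 2.05 Å. The forecast of 2.35 Å for N1-C6 proved 0.30 Å too long. The guess that N1-C6 would be the longer of the two contacts does not hold. These contacts end as O4-C8 measuring 1.44 Å at the product end of the path and N1-C6 measuring 1.48 Å.

Which frontier pair lies closer? The gap from the HOMO of partner A to the LUMO of partner B at B3LYP-D3(BJ)/def2-SVP, 10.1 eV, is larger than the gap from the HOMO of partner B to the LUMO of partner A at B3LYP-D3(BJ)/def2-SVP, 5.7 eV. And the charge on each partner? Bond orders are Wiberg bond orders in the IAO basis and charges are IAO charges, at B3LYP-D3(BJ)/def2-SVP. Partner B has given up 0.20 e of charge at the transition state, and partner A has taken up 0.20 e of charge at the transition state.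

How far have the bonds come, then? Along the path the bonds change in one stage. The forming bonds stand at an O4-C8 bond order of 0.31 at the transition state and an N1-C6 bond order of 0.40. The bonds within the partners show an O4-N7 bond order of 1.38, a C8-C6 bond order of 1.43 and an N1-N7 bond order of 2.09. O4-C8 has made 34% of its change in bond order, and N1-C6 has made 42% of its change in bond order. The guess that O4-C8 would be the more advanced bond does not hold. On average the two forming bonds stand at 38% of their change in bond order. The blind forecast that the transition state would be central does not hold: this is an early transition state.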